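B: How high is the pass that this chain has to cross, and what does the structure at its top look like?

A: Start with the drawing: `C[C:5](/[CH:11]=[CH:7]\[CH:3]=[C:9](\Br)[CH:4]=[CH2:10])=[CH2:1]>>C/[C:5]1=[CH:11]/[CH:7]=[CH:3]\[C:9](Br)=[CH:4]/[CH2:10][CH2:1]1`. As drawn, from left to right, this step is an 8 pi electrocyclic ring closure of an octatetraene. The barrier is counted from the lowest conformer of the tetraene; the reactant end of the computed path is a coiled form of the chain that lies above that conformer, so a height counted from that end is smaller and is not the barrier of the reaction.

B: Read the drawing for me, then. What is bonded to what along the chain?

A: The chain runs through eight carbons: C1, C5, C11, C7, C3, C9, C4, C10. The double bonds are C5-C1, C7-C11, C9-C3 and C10-C4, and the bonds between them are single. A methyl group stands on C5 and a bromine on C9. C1 and C10 are the two methylene ends, and neither carries a substituent.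

B: And on the right-hand side?

A: The product is a ring of eight carbons. One new bond forms, C10-C1. C5-C1, C7-C11, C9-C3 and C10-C4 drop to single bonds, while C11-C5, C3-C7 and C4-C9 rise to double bonds.

B: Three open questions, then. How long is C10-C1 at the saddle point? How far have the bonds along the chain come? Does either methylene end give up charge on the way?

A: The optimised saddle point, with a single imaginary frequency of 301i cm-1, has C10-C1 at 2.34 Å at the transition state. The path closes with C10-C1 at 1.53 Å at the product end of the path.

B: And the progress?

A: Charges are IAO charges and bond orders are Wiberg bond orders in the IAO basis, at B3LYP-D3(BJ)/def2-SVP. C10-C1 has made 25% of its change in bond order at the transition state, with a C10-C1 bond order of 0.29. Along the chain, the calculation finds a C4-C9 bond order of 1.31, a C3-C7 bond order of 1.32 and a C11-C5 bond order of 1.29. At the chain ends come a C10-C4 bond order of 1.56 and a C5-C1 bond order of 1.53. In the interior stand a C9-C3 bond order of 1.49 and a C7-C11 bond order of 1.52.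

B: Where does that place the transition state between reactant and product?

A: The transition state is early.

B: What about the charge on the two methylene ends?

A: C10 carries a charge of -0.24 e on C10 at the reactant end of the path and a charge of -0.24 e on C10 at the transition state. C1 carries a charge of -0.27 e on C1 at the reactant end of the path and a charge of -0.25 e on C1 at the transition state.

B: Now the height of the pass.

A: Unless something else is named, an energy here is a free energy (harmonic, 1 atm) at ωB97M-V/def2-TZVP on geometries from B3LYP-D3(BJ)/def2-SVP in the gas phase and a barrier is counted from the reactant at its lowest located minimum. The climb to the saddle point comes to a barrier of 15.8 kcal/mol above the reactant at its lowest located minimum, in free energy (harmonic, 1 atm) at ωB97M-V/def2-TZVP//B3LYP-D3(BJ)/def2-SVP in the gas phase.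

B: Does a continuum medium move that height?

A: Going from the gas phase to the SMD (solvation model based on density) continuum model of acetonitrile at B3LYP-D3(BJ)/def2-SVP, in electronic energy, moves the barrier, counted from the reactant at its lowest located minimum, by 0.2 kcal/mol: the two values count as about the same.

B: And where does the step end?

A: The step finishes with a reaction energy of -14.9 kcal/mol between the reactant and the product, each at its lowest located minimum, in free energy (harmonic, 1 atm) at ωB97M-V/def2-TZVP//B3LYP-D3(BJ)/def2-SVP in the gas phase.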